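`O[C:1](C[CH:6]([NH2:8])[CH3:2])=[O:3]`

The ring of six reacting atoms at the saddle point, C1, C2, C6, N8, H8 and O3, belongs to the step `O[C:1](C[CH:6]([NH2:8])[CH3:2])=[O:3]>>[H]/[N:8]=[CH:6]/C[C:1](O)([OH:3])[CH3:2]`. Sorted by what happens to the bonds, this step stands with steps that start from one molecule, from a public data set, recomputed at one level, in which likewise a carbon-carbon bond forms, a hydrogen-oxygen bond forms, a carbon-carbon bond breaks, a hydrogen-nitrogen bond breaks, a carbon-nitrogen single bond becomes a double bond and a carbon-oxygen double bond becomes a single bond. The sorting looks at the changing bonds and at which of them share an atom, at nothing beyond in the molecule; the members hold up to 10 non-hydrogen atoms.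

The reactant `[CH3:2][CH:6]([NH2:8])C[C:1](=[O:3])O` is a carboxylic acid with an amino group on the carbon next but one to the carboxyl carbon. C1 is the carboxyl carbon: it bears the carbonyl oxygen O3, a hydroxyl group and a methylene group. That methylene group joins C1 to C6, which carries a hydrogen, the methyl carbon C2 and the amino nitrogen N8. N8 bears H8 and a further hydrogen. Two bonds form and two break. The methyl carbon C2 changes partner: C2-C6 breaks and C1-C2 forms. H8 changes partner as well: N8-H8 breaks and O3-H8 forms. C6-N8 rises to a double bond, and C1-O3 drops to a single bond. The product `[H]/[N:8]=[CH:6]/C[C:1]([CH3:2])(O)[OH:3]` is an open chain with an imine at one end and a geminal diol at the other. C6 now bears a hydrogen and the double bond to N8, and N8 bears a single hydrogen. C1 now bears the methyl group and two hydroxyl groups, of which one is new, formed from O3 and H8.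

One level throughout, B3LYP-D3(BJ)/def2-SVP, geometries and harmonic frequencies included; 298.15 K, an ideal gas at 1 atm; in this class one molecule passes through the saddle point; each barrier is taken from the minimum at the reactant end of the path. A free energy of activation holds more than the electronic barrier: the changes in zero-point energy and thermal enthalpy, and the entropy change times minus the temperature. For this step the calculation gives 78.7 kcal/mol in electronic energy and 75.5 kcal/mol in free energy: its correction is -3.2 kcal/mol. 53 of this class's steps give a median correction of -2.5 kcal/mol; their middle four fifths span -3.8 kcal/mol to -1.2 kcal/mol; the step told here lies inside that range. For a further step of the class: its electronic barrier less 2.5 kcal/mol, margin 1.3 kcal/mol: enough in at least four of five counted steps. Here: 76.2 kcal/mol with the median correction, 75.5 kcal/mol by the calculation: 0.7 kcal/mol apart, inside the margin.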